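What has to be known about the step `C[C:4]1=[C:7](C(=O)C(F)(F)F)[C:8](=[O:2])[C:5](=[O:9])[N:10]1C>>C/[C:4]([C:7](C(=O)C(F)(F)F)=[C:8]=[O:2])=[N:10]\C.[C-:5]#[O+:9]`? The forecaster pictured C5 as the carbonyl carbon of an amide, flanked by N10 and C8. What would have to give way there, and how easily? The forecaster reasoned that a bond between two adjacent carbonyl carbons would be intrinsically weak. It reasoned that the electrons released from C5-C8 would fall into the ketene developing on C8. The forecaster argued that N10-C5 would resist stretching because it was an amide bond with double-bond character from the lone pair on nitrogen. The forecaster concluded that C5-C8 should be far along toward rupture at the transition state and that N10-C5 should be only moderately elongated. And where on the path should the transition state stand? The forecaster reasoned that the step would cost energy overall, since the amide's lone-pair donation would be lost and a cumulene would be created. It assumed that the ring had little to release on opening. The forecaster concluded that the transition state should sit late on the path. It inferred from the same costs a definite barrier height and a definite distance for each breaking bond.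

Now the test, and the drawing deserves a reading of its own before any number. The ring holds five atoms: N10, C4, C7, C8 and C5. C5 carries O9, C8 carries O2, C7 carries the trifluoroacetyl group, and C4 and N10 each carry a methyl group. Two bonds break, N10-C5 and C5-C8, and C5 leaves with O9 as carbon monoxide, with C5-O9 rising to a triple bond. Of what stays, N10-C4 rises to a double bond, C8-C7 rises to a double bond, and C7-C4 drops to a single bond. The step drawn here, read from left to right, is a loss of carbon monoxide from a pyrrole-2,3-dione to an imidoylketene.

Is all of that one event, or does something sit between the two ruptures? In the calculation the path runs in one stage, with a single imaginary frequency of 201i cm-1 at the transition state. How is the motion of that mode shared out between the breaking bonds? Of the stretching of the two breaking bonds in the imaginary mode, N10-C5 makes up 42%.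

What does the stretching come to in ångström? Start with the amide bond. The optimised structures have N10-C5 at 1.41 Å at the reactant end of the path and N10-C5 at 2.15 Å at the transition state. The forecast of 1.75 Å for N10-C5 was 0.40 Å too short. The other bond needs the same two points of the path, and they are C5-C8 at 1.56 Å at the reactant end of the path and C5-C8 at 2.35 Å at the transition state. The forecast of 2.15 Å for C5-C8 was 0.20 Å too short.

How much bonding is left across such distances? The charges are IAO charges and the bond orders are of Wiberg's kind, in the IAO basis, at B3LYP-D3(BJ)/def2-SVP. The breaking pair shows N10-C5 with a bond order of 0.27 at the transition state and C5-C8 with a bond order of 0.19. The atoms that stay bonded need checking too, and the transition state has N10-C4 with a bond order of 1.77, C8-C7 with a bond order of 1.43 and C7-C4 with a bond order of 1.04. For the two carbon-oxygen bonds the calculation has C8-O2 with a bond order of 2.08 and C5-O9 with a bond order of 2.36.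

How far along the way from reactant to product does that put the two ruptures? N10-C5 has covered 76% of the way to its product bond order, and C5-C8 has covered 78% of the way to its product bond order. On average the two breaking bonds stand at 77% of their change in bond order. The blind forecast that the transition state would be late holds: this is a late transition state.

Charge needs the same care, with each atom read at two points of the path. On the departing carbon the calculation has 0.38 e on C5 at the reactant end of the path and 0.16 e on C5 at the transition state. On the nitrogen it has -0.14 e on N10 at the reactant end of the path and -0.22 e on N10 at the transition state.

What remains is the price of all this. Barriers are counted from the reactant at its lowest located minimum; unless something else is named they are given in electronic energy, in the gas phase, at ωB97M-V/def2-TZVP//B3LYP-D3(BJ)/def2-SVP. The whole change costs a reaction energy of 31.3 kcal/mol in electronic energy between the separate, relaxed molecules of the two sides at ωB97M-V/def2-TZVP//B3LYP-D3(BJ)/def2-SVP in the gas phase. That leaves the height of the pass itself. The calculation gives a barrier in electronic energy above the reactant at its lowest located minimum at ωB97M-V/def2-TZVP//B3LYP-D3(BJ)/def2-SVP in the gas phase that comes to 44.8 kcal/mol. The blind forecast of 33.0 kcal/mol for the barrier in electronic energy above the reactant at its lowest located minimum at ωB97M-V/def2-TZVP//B3LYP-D3(BJ)/def2-SVP in the gas phase was 11.8 kcal/mol too low.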